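`[CH2:4]=[N+:7]=[N-:5].CC(C)(C)O[CH:3]=[C:2](C)C>>CC(C)(C)O[C@H:3]1[CH2:4][N:7]=[N:5][C:2]1(C)C`

`[CH2:4]=[N+:7]=[N-:5].C[C:2](C)=[CH:3]C1CCCC1>>C[C:2]1(C)[N:5]=[N:7][CH2:4][C@H:3]1C1CCCC1`

As drawn, from left to right, either reaction is a 1,3-dipolar cycloaddition of a diazo compound to an alkene.

The tert-butoxy member and the cyclopentyl member share one diazo compound, diazomethane, whose chain runs from the methylene carbon C4 through the central, formally positive N7 to the terminal, formally negative N5. They also share the core of the alkene: a double bond C3-C2, with two methyl groups on C2 and one hydrogen on C3. Two bonds form in each reaction: C4-C3 joins the methylene carbon to the alkene carbon that bears the hydrogen, and N5-C2 joins the terminal nitrogen to the carbon with the two methyl groups. No bond breaks as drawn; C4-N7 drops to a single bond, and C3-C2 drops to a single bond. The one group that is changed sits on C3, an atom of the new bond C4-C3. In the tert-butoxy member it is a tert-butyl group bound to C3 through an oxygen atom; in the cyclopentyl member it is a saturated ring of five carbons bound to C3 through one of its ring atoms. Each product is a five-membered ring of C2, C3, C4, N7 and N5, with N5 and N7 joined by a double bond.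

Either member's barrier starts from the separated molecules; electronic energy and the level B3LYP-D3(BJ)/def2-SVP apply to every barrier here; the energies in both media rest on the geometries optimised in the gas phase; at 1.0 kcal/mol or less a gap counts as too close to call.

The tert-butoxy member's barrier stands at 17.4 kcal/mol and the cyclopentyl member's at 15.2 kcal/mol in the gas phase: the two lie 2.2 kcal/mol apart, and the cyclopentyl member has the lower barrier.

In a conductor-like polarizable continuum model of acetonitrile, the tert-butoxy member has a barrier of 18.9 kcal/mol and the cyclopentyl member one of 16.3 kcal/mol, a gap of 2.6 kcal/mol with the cyclopentyl member as the lower.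

Between the gas phase and the conductor-like model of acetonitrile the two barriers move by +1.5 kcal/mol (the tert-butoxy member) and +1.1 kcal/mol (the cyclopentyl member); taken as the cyclopentyl member's barrier less the tert-butoxy member's, the gap is -2.2 kcal/mol in the gas phase and -2.6 kcal/mol in the conductor-like model of acetonitrile, a move of 0.4 kcal/mol.

Among 142 counted pairs that 162 reactions of the class form, the median size of a barrier's move is 0.8 kcal/mol, that of a gap's move 0.5 kcal/mol; 1.1 kcal/mol or less is the move of eight gaps in ten; where the gap is called in the gas phase, in 118 pairs, the order holds in the conductor-like model of acetonitrile in 112, turns in none and is too close to call in 6; this pair is one of those counted.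

With a further pair of the class in view, the gap in the conductor-like model of acetonitrile is usually found within 1.1 kcal/mol of the gap in the gas phase; the barriers themselves move somewhat further: 0.8 kcal/mol in the median against 0.5 kcal/mol, less than twice as far; what is counted is what the change of medium does to a pair's gap, not the error of the continuum model.

Worked on this pair: a move of 0.4 kcal/mol, within the allowance of 1.1 kcal/mol; the cyclopentyl member has the lower barrier in the gas phase and in the conductor-like model of acetonitrile alike: the order holds.

How often such an estimate holds was counted on some computed cases of the class; for further cases it may hold less often.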